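Question: for the endo addition of `C=CC=O` to `COc1ccoc1`, with the aldehyde's carbonyl group s-cis to the reacting double bond beside it, how high is the barrier, and what does that word mean from one kind of energy and one level to the next?

Read the structures as drawn. In `CO[c:2]1[cH:8][cH:1]o[cH:6]1` the methoxy group sits on C2. C1 and C6 are the two ring carbons joined to the ring oxygen, and C6 is also joined to C2. In `O=C[CH:5]=[CH2:9]` the aldehyde group sits on C5, and C9 is the methylene end. C1-C9 forms and C6-C5 forms, which gives `CO[C:2]1=[CH:8][C@@H:1]2O[C@H:6]1[C@H:5](C=O)[CH2:9]2`, a bicycle with the oxygen as its bridge. The reacting atoms make a ring of six at the transition state.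

The forecaster reasoned that the methoxy group pushes electron density into the ring. It thought that the aldehyde leaves C9 short of electrons, so that the partners should pair well and the barrier should lie below that of the unsubstituted parent. For the reaction energy, the forecaster argued that two new sigma bonds replacing two pi bonds would pay, but that the bridged product would give back part of that gain.

A convention comes before any energy: unless something else is named, an energy here is an electronic energy at ωB97M-V/def2-TZVP on geometries from B3LYP-D3(BJ)/def2-SVP in the gas phase, and a barrier is counted from the separated molecules. For the saddle point the calculation finds a barrier of 13.7 kcal/mol in electronic energy above the separated molecules at ωB97M-V/def2-TZVP//B3LYP-D3(BJ)/def2-SVP in the gas phase. The blind forecast of 17.0 kcal/mol for the barrier in electronic energy above the separated molecules at ωB97M-V/def2-TZVP//B3LYP-D3(BJ)/def2-SVP in the gas phase came out 3.3 kcal/mol too high. The product side comes next: the blind forecast of -14.0 kcal/mol for the reaction energy in electronic energy between the separate, relaxed molecules of the two sides at ωB97M-V/def2-TZVP//B3LYP-D3(BJ)/def2-SVP in the gas phase came out 4.7 kcal/mol too high.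

Now the kind of energy. Zero-point energy leads to a barrier of 15.5 kcal/mol in electronic energy with zero-point energy above the separated molecules at ωB97M-V/def2-TZVP//B3LYP-D3(BJ)/def2-SVP in the gas phase. The enthalpy of activation is the difference in heat content, thermal terms included, between the saddle point and the starting molecules. Here it is a barrier of 14.7 kcal/mol in enthalpy above the separated molecules at ωB97M-V/def2-TZVP//B3LYP-D3(BJ)/def2-SVP in the gas phase. The harmonic free energy comes out as a barrier of 28.7 kcal/mol in free energy (harmonic, 1 atm) above the separated molecules at ωB97M-V/def2-TZVP//B3LYP-D3(BJ)/def2-SVP in the gas phase. With the other treatment of the low modes the same saddle point has a barrier of 28.9 kcal/mol in free energy (low modes after Grimme, 1 atm) above the separated molecules at ωB97M-V/def2-TZVP//B3LYP-D3(BJ)/def2-SVP in the gas phase. With the other standard state it has a barrier of 27.0 kcal/mol in free energy (low modes after Grimme, 1 M) above the separated molecules at ωB97M-V/def2-TZVP//B3LYP-D3(BJ)/def2-SVP in the gas phase.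

Now the level, on the same geometries: the barrier in electronic energy above the separated molecules in the gas phase, always with the saddle point and the minima on both sides as optimised at B3LYP-D3(BJ)/def2-SVP, comes to 7.6 kcal/mol at B3LYP-D3(BJ)/def2-SVP, 12.1 kcal/mol at B3LYP-D3(BJ)/def2-TZVP, 10.8 kcal/mol at ωB97X-D/def2-SVP and 13.7 kcal/mol at ωB97M-V/def2-TZVP. For the basis set alone, set against B3LYP-D3(BJ)/def2-SVP, B3LYP-D3(BJ)/def2-TZVP//B3LYP-D3(BJ)/def2-SVP raises the barrier, counted from the separated molecules, by 4.5 kcal/mol, both in electronic energy in the gas phase. For the functional alone, set against B3LYP-D3(BJ)/def2-SVP, ωB97X-D/def2-SVP//B3LYP-D3(BJ)/def2-SVP raises the barrier, counted from the separated molecules, by 3.2 kcal/mol, both in electronic energy in the gas phase.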